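The forecaster could see the structures of the two molecules and the bonds that change; it could see no number of the calculation, neither an energy nor a length. The step in question is `COC(=O)C[N+:9](=[CH2:6])[O-:5].COC[C:8]#[C:7]C>>COC[C:8]1=[C:7](C)[O:5][N:9](CC(=O)OC)[CH2:6]1`. As drawn, from left to right, this step is a 1,3-dipolar cycloaddition of a nitrone to an alkyne. Partner A is `[CH2:6]=[N+:9]([O-:5])CC(=O)OC`, which bears O5, C6 and N9, and partner B is `C[C:7]#[C:8]COC`, which bears C7 and C8.

In partner A, N9 carries a formal positive charge and O5 a formal negative charge. N9 is double-bonded to the methylene carbon C6 and singly bonded to O5, and its third substituent is a methylene group that bears a methyl ester. In partner B, a triple bond joins C7 and C8. C7 carries a methyl group, and C8 carries a methoxymethyl group. Two bonds form as drawn: C6-C8 and O5-C7. C6 ends up bonded to C8 and O5 ends up bonded to C7, so a five-membered ring closes, made of O5, N9, C6, C8 and C7. In that ring C6-N9 drops to a single bond, C8-C7 is a double bond, and the formal charges on N9 and O5 are gone. The methyl group, the methoxymethyl group and the ester-bearing methylene group all stay in place as substituents of the ring.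

Three questions stood open for the forecaster: how long the two forming bonds would be at the transition state, where that transition state would lie along the path, and how high the barrier would be. The forecaster mistook C6 for the more nucleophilic end of partner A, which in a nitrone is the oxygen, and reasoned that the carbon-carbon contact would be stronger at long range than the oxygen-carbon one. It expected O5-C7 to remain the longer of the two distances at the transition state. The forecaster judged that the alkyl-type groups on partner B would exert a weak electronic bias, so the difference between the two lengths should stay moderate. The forecaster thought the lack of an activating group on partner B would push the barrier up, and it reasoned that the remote ester of partner A would help somewhat. Both forming bonds should still be long at the transition state and partner B only partly bent, so the forecaster concluded that the transition state would be central.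

The path runs in one stage, and its saddle point has a single imaginary frequency of 368i cm-1. There the reacting atoms form a ring of five atoms. The optimised structure of that saddle point has C6-C8 at 2.22 Å at the transition state. The forecast of 2.20 Å for C6-C8 came out 0.02 Å too short, which counts as a hit. The oxygen side of the ring shows O5-C7 at 2.16 Å. The forecast of 2.40 Å for O5-C7 came out 0.24 Å too long. The ring of the product has C6-C8 at 1.51 Å at the product end of the path and O5-C7 at 1.38 Å. Motion along the imaginary mode involves both contacts: C6-C8 makes up 62% of the stretching of the two forming bonds in the imaginary mode, and O5-C7 makes up 38% of the stretching of the two forming bonds in the imaginary mode.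

The next question is how far the bonding has gone at the saddle point. Bond orders are Wiberg bond orders in the IAO basis and charges are IAO charges, at B3LYP-D3(BJ)/def2-SVP. The bond order of C6-C8 at the transition state, 0.32, and that of O5-C7, 0.28, are about the same. Within the partners, the computed structure shows a C6-N9 bond order of 1.40 at the transition state, a C8-C7 bond order of 2.43 and an N9-O5 bond order of 1.23. Measured along the whole path, C6-C8 stands at 32% of its change in bond order, and O5-C7 stands at 27% of its change in bond order. The saddle point has a synchronicity of 0.91 at the transition state. The two forming bonds have made 30% of their change in bond order on average at the transition state. The blind forecast that the transition state would be central does not hold: the transition state is early.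

The frontier orbitals come next. The calculation places the HOMO of partner A at -6.1 eV at B3LYP-D3(BJ)/def2-SVP and the LUMO of partner A at -0.7 eV at B3LYP-D3(BJ)/def2-SVP. For the other molecule it places the HOMO of partner B at -7.0 eV at B3LYP-D3(BJ)/def2-SVP and the LUMO of partner B at 0.8 eV at B3LYP-D3(BJ)/def2-SVP. The gap from the HOMO of partner A to the LUMO of partner B at B3LYP-D3(BJ)/def2-SVP, 6.9 eV, is larger than the gap from the HOMO of partner B to the LUMO of partner A at B3LYP-D3(BJ)/def2-SVP, 6.3 eV. The two molecules at the saddle point carry a net charge of 0.01 e on partner A at the transition state and a net charge of -0.01 e on partner B at the transition state.

That leaves the energies. Energies are given in free energy (harmonic, 1 M) at ωB97M-V/def2-TZVP//B3LYP-D3(BJ)/def2-SVP in the gas phase and a barrier is counted from the complex of the two partners, unless something else is named. Bending both molecules into their shapes at the saddle point has a price, and the electronic distortion energy of partner B at B3LYP-D3(BJ)/def2-SVP in the gas phase, 10.1 kcal/mol, is smaller than that of partner A, 13.7 kcal/mol. The 13.7 kcal/mol of electronic energy to distort partner A, the 10.1 kcal/mol of electronic energy to distort partner B and the electronic interaction energy of -21.4 kcal/mol between them add up to the barrier of 2.4 kcal/mol in electronic energy above the separated molecules at B3LYP-D3(BJ)/def2-SVP in the gas phase. The two ends of the path are separated by a -41.1 kcal/mol reaction energy at ωB97M-V/def2-TZVP//B3LYP-D3(BJ)/def2-SVP in the gas phase, in free energy (harmonic, 1 M), between the minima at the two ends of the path. The climb to the saddle point comes out as a 19.8 kcal/mol barrier at ωB97M-V/def2-TZVP//B3LYP-D3(BJ)/def2-SVP in the gas phase, in free energy (harmonic, 1 M), above the complex of the two partners. The blind forecast of 23.0 kcal/mol for the barrier in free energy (harmonic, 1 M) above the complex of the two partners at ωB97M-V/def2-TZVP//B3LYP-D3(BJ)/def2-SVP in the gas phase came out 3.2 kcal/mol too high.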